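`COc1ccccc1N1[CH2:3][CH:8]=[CH:9][CH2:7]1`

Read as drawn, the reactant is a five-membered ring whose nitrogen carries a benzene ring with a methoxy group at the ortho position. The two ring carbons flanking that nitrogen are C3 and C7; C3 bears H3 and C7 bears H7. Between them lie C8 and C9, joined by the ring's one double bond. The step as drawn is `COc1ccccc1N1[CH2:3][CH:8]=[CH:9][CH2:7]1>>COc1ccccc1-n1[cH:3][cH:8][cH:9][cH:7]1.[H][H]`. As drawn, from left to right, this step is a loss of dihydrogen from a five-membered ring (a 1,4-elimination across the ring). Two bonds break, H3-C3 and C7-H7, and one forms, H3-H7. In the drawn product C3-C8 rises to a double bond, C9-C7 rises to a double bond, and C8-C9 drops to a single bond.

The forecaster reasoned that C3 and C7 were equivalent by ring symmetry. It expected H3-C3 and C7-H7 to lengthen in step while H3-H7 formed concurrently. The forecaster reasoned that both carbon-hydrogen bonds would have to stretch before H3-H7 could form. It expected a central transition state from that need. The forecaster pictured a single passage through one transition state with no intermediate. The forecaster reasoned that the barrier would be set by the breaking of two strong carbon-hydrogen bonds.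

Attention now turns to the computed path. For all that follows, here the level is B3LYP-D3(BJ)/def2-SVP in the gas phase, energies are told in electronic energy and a barrier is measured from the minimum at the reactant end of the path, save where something else is named. In the same way, by bond order is meant the Wiberg bond order in the IAO basis, by charge the IAO charge. The atoms to look at are H3, H7, C3 and C7. Once 4% of the stretch of the path in which the bonds change lies behind, the electronic energy at B3LYP-D3(BJ)/def2-SVP in the gas phase has come to 25.3 kcal/mol above the minimum at the reactant end of the path; H3-H7 measures 1.66 Å (bond order 0.05), H3-C3 measures 1.19 Å (0.85), C7-H7 measures 1.19 Å (0.86).

Where does the transition state lie? 36% of the stretch of the path in which the bonds change lies before the transition state. The blind forecast that the transition state would be central holds: the three forming and breaking bonds have made 45% of their change in bond order at the transition state, on average: by that measure (under 40% early, over 60% late) it is central; where it lies on the way, in per cent of the stretch, is another measure.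

For the climb to that point, the calculation arrives at a barrier that comes to 51.0 kcal/mol in electronic energy above the minimum at the reactant end of the path at ωB97M-V/def2-TZVP//B3LYP-D3(BJ)/def2-SVP in the gas phase. The path's own figure is a barrier that comes to 50.3 kcal/mol in electronic energy above the minimum at the reactant end of the path at B3LYP-D3(BJ)/def2-SVP in the gas phase. The blind forecast of 60.0 kcal/mol for the barrier in electronic energy above the minimum at the reactant end of the path at B3LYP-D3(BJ)/def2-SVP in the gas phase proved 9.7 kcal/mol too high.

How do the bond changes run along the path? Along the path H3-C3 and C7-H7 change together. The blind forecast that the two bonds would change together along the path holds: along the path H3-C3 and H3-H7 change together.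

How many stages does the path pass through? The forecast that the path would run in one stage holds: the path has a single stage.

The same four atoms, H3, H7, C3 and C7, are the ones to read next. Once 77% of the stretch of the path in which the bonds change lies behind, the electronic energy at B3LYP-D3(BJ)/def2-SVP in the gas phase has come to 29.2 kcal/mol above the minimum at the reactant end of the path; H3-H7 measures 0.78 Å (bond order 0.87), H3-C3 measures 1.94 Å (0.09), C7-H7 measures 1.93 Å (0.09). The path goes on beyond the point at 77% of that stretch: the energy there is still 23.0 kcal/mol above the minimum at the product end of the path. The calculation gives a reaction energy that comes to 6.2 kcal/mol in electronic energy between the minima at the two ends of the path at B3LYP-D3(BJ)/def2-SVP in the gas phase.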